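In `[N-:1]=[N+:9]=[O:4].C[Si](C)(C)OC[C:5]#[CH:8]>>C[Si](C)(C)OC[c:5]1[o:4][n:9][n:1][cH:8]1`, the bonds to be made are O4-C5 and N1-C8, and none has to be broken outright.

As drawn, from left to right, this step is a 1,3-dipolar cycloaddition of nitrous oxide to an alkyne.

What are the molecules on the left? One is nitrous oxide, an open chain of three atoms with N9 in the middle, drawn with a double bond to each neighbour. The drawing puts a negative formal charge on N1 and a positive one on N9, and O4 stands at the other end of the chain. The second molecule is a terminal alkyne, the trimethylsilyl ether of propargyl alcohol, whose triple bond joins C5 and C8.

What stands on the right? There is one molecule, a ring of five atoms running O4, N9, N1, C8, C5 and back to O4. It is uncharged as drawn, and the trimethylsilyl ether chain hangs from the ring at C5.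

What sits at the atoms that take up the new bonds? C5 carries the methylene group of the ether chain, and C8 carries a hydrogen. O4 and N1 carry no substituent. The oxygen end of the chain therefore goes to the substituted alkyne carbon, and the nitrogen end goes to the carbon with the hydrogen.

What becomes of the bonds already there? O4-N9 drops to a single bond. C5-C8 is drawn triple in the alkyne and double in the ring.

Each reaction energy is the difference between the separate, relaxed molecules of the two sides: what the product side has, less what the reactant side has; the class is one in which two molecules become one; the geometries, the harmonic frequencies and the energies all come from one level, B3LYP-D3(BJ)/def2-SVP in the gas phase; each species counts as an ideal gas at 1 atm, 298.15 K. The correction of this step is +14.3 kcal/mol: its reaction energy is -47.2 kcal/mol in electronic energy and -32.9 kcal/mol in free energy. +12.0 kcal/mol is the entropy term by itself: two freely moving molecules have become one, which trades translation and rotation for vibration; the rest of the correction, +2.3 kcal/mol, is zero-point energy and thermal enthalpy.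

Whatever the class, over 22,021 computed steps in which two molecules become one, the largest with 28 non-hydrogen atoms, the correction has a median of +18.1 kcal/mol, and four in five lie between +16.1 kcal/mol and +19.7 kcal/mol; for a similar step of a class not counted here: add 18.1 kcal/mol to its electronic reaction energy; margin 2.0 kcal/mol. That count is mostly of cycloadditions, though, and a whole class of any kind can lie outside its margin, often at about 15 kcal/mol.

Within the class, over 56 counted steps, the correction has its median at +15.6 kcal/mol; +14.5 kcal/mol to +16.6 kcal/mol holds four of five; this step's own correction lies under that range. Knowing the class sharpens the estimate: add 15.6 kcal/mol to the electronic reaction energy of a further step to reach the one in free energy, margin 1.1 kcal/mol, that range's farthest reach from its median; the two margins come from how far the corrections scatter; the error of the level itself is in neither.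

On this step the coarser rule gives -29.1 kcal/mol against -32.9 kcal/mol computed: 3.8 kcal/mol apart, outside the coarser rule's margin of 2.0 kcal/mol. The class's rule yields -47.2 kcal/mol plus 15.6 kcal/mol, that is -31.6 kcal/mol, and leaves 1.3 kcal/mol to the computed -32.9 kcal/mol: outside the class's margin of 1.1 kcal/mol; on this step the class's rule is the closer of the two.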